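What happens to the bonds in `CC(=O)[C:9]#[C:3][CH2:8][O:4][CH:7]=[CH2:5]>>CC(=O)[C:9]([CH2:5][CH:7]=[O:4])=[C:3]=[CH2:8]`, and how high is the barrier of that step?

Start with the two bonds that are made and broken outright: C5-C9 forms, and O4-C8 breaks. One bond forms and one breaks, and four further bonds change their order along the chain of atoms between those two sites. Read the reactant from its vinyl end. C5 is a methylene carbon double-bonded to C7, C7 carries O4, O4 carries C8, a second methylene carbon, and C8 is attached to C3, one end of the triple bond. C9, the other end of that triple bond, bears the ketone group, and this group stays on C9.

Now walk along the chain and keep the count of bonds at each atom. C5 has a double bond to C7 in the reactant; in the product it has single bonds to C7 and C9, so C5-C7 drops to a single bond. C7 keeps its hydrogen, and C7-O4 rises to a double bond. That leaves O4 bonded to C7 alone, as the oxygen of an aldehyde. C8 has lost O4, and C8-C3 rises to a double bond. C3-C9 is a triple bond in the reactant and a double bond in the product, so C3 stands between two double bonds as the centre of an allene. C9 ends up with its double bond to C3, the ketone group and the new bond to C5. Every atom of the chain keeps its full count of bonds, and the product is `C=C=C(CC=O)C(C)=O`. All of this belongs to one step, and at its transition state the reacting atoms form a ring of six atoms.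

No structure was relaxed in a solvent: each number there rests on single points at the gas-phase geometries and is set against the gas phase; energies are electronic, at B3LYP-D3(BJ)/def2-SVP, the barrier counted from the minimum at the reactant end of the path; 0.5 kcal/mol or less counts as about the same. The calculation gives this rearrangement a barrier of 22.7 kcal/mol in the gas phase. The conductor-like model raises the barrier by 0.9 kcal/mol in acetonitrile and raises it by 0.5 kcal/mol in toluene: the second counts as about the same as in the gas phase. SMD raises the barrier by 0.5 kcal/mol in acetonitrile and leaves it unchanged to the tenth of a kcal/mol in toluene: both count as about the same as in the gas phase. The conductor-like model and SMD lie within 0.5 kcal/mol of each other in the barrier, for each solvent. The charges are IAO charges. The labelled atoms are C5, C7, O4, C8, C3 and C9, the six atoms of the chain from the vinyl end to the alkyne carbon that bears the ketone group; at them C5-C9 forms, O4-C8 breaks, C7-O4 and C8-C3 rise to double bonds, C5-C7 drops to a single bond, and C3-C9 drops from a triple to a double bond. Signs aside, the labelled atoms bear 0.14 e more charge at the transition state than at the reactant end of the path. In every 100 steps computed alike whose labelled atoms bear over 0.10 e more charge, signs aside, at the transition state, acetonitrile in the conductor-like model lowers the barrier in 64, raises it in 16 and leaves it about the same in 20: this step belongs to the 16 with the higher barrier; in SMD acetonitrile leaves this step's barrier about the same.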